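`C[C:1]1=[CH:2]CC[CH:7]=[CH:4]1.[CH2:5]=[O:8]`

Two bonds have to be made: C2-C5 forms between a ring carbon and the methylene carbon, and C7-O8 forms between another ring carbon and the oxygen. No bond breaks outright. The partners are the cyclic diene `CC1=CCCC=C1` and the small carbonyl compound `C=O`; with labels the step is `C[C:1]1=[CH:2]CC[CH:7]=[CH:4]1.[CH2:5]=[O:8]>>C[C:1]1=[CH:4][C@@H:7]2CC[C@H:2]1[CH2:5][O:8]2`.

What happens to the double bonds as drawn? C2-C1 drops to a single bond, and C4-C7 drops to a single bond as well. Between them, C1-C4 rises to a double bond. C5-O8 drops to a single bond. C2 and C7 are the two ends of the diene unit, and each of them takes one atom of the carbonyl group.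

What does the product look like? In `C[C:1]1=[CH:4][C@@H:7]2CC[C@H:2]1[CH2:5][O:8]2` the atoms C5 and O8 span the old ring from C2 to C7, so a bicyclic ether results. The methyl group stays on C1, next to the carbon that now carries the methylene bridge.

How high is the saddle point of this step, and how does the answer depend on the level at which the energy is taken? A convention is needed at this point: energies are given in electronic energy at B3LYP-D3(BJ)/def2-SVP in the gas phase, unless something else is named, and a barrier is counted from the separated molecules. The saddle point and the minima on both sides were optimised at that level, and every other level is a single point on those structures.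

What does the geometry's own level give? The calculation finds a barrier of 14.1 kcal/mol in electronic energy above the separated molecules at B3LYP-D3(BJ)/def2-SVP in the gas phase. For the whole step it returns a reaction energy in electronic energy between the separate, relaxed molecules of the two sides at B3LYP-D3(BJ)/def2-SVP in the gas phase that comes to -24.3 kcal/mol.

What comes out with the second level in the same basis set? The result is a barrier of 11.9 kcal/mol in electronic energy above the separated molecules at PBE0-D3(BJ)/def2-SVP//B3LYP-D3(BJ)/def2-SVP in the gas phase. As for the shift, set against B3LYP-D3(BJ)/def2-SVP, PBE0-D3(BJ)/def2-SVP//B3LYP-D3(BJ)/def2-SVP lowers the barrier, counted from the separated molecules, by 2.1 kcal/mol, both in electronic energy in the gas phase. The two sides are separated here by a reaction energy in electronic energy between the separate, relaxed molecules of the two sides at PBE0-D3(BJ)/def2-SVP//B3LYP-D3(BJ)/def2-SVP in the gas phase that comes to -33.0 kcal/mol.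

And the third level? Here the saddle point stands at a barrier of 19.4 kcal/mol in electronic energy above the separated molecules at ωB97M-V/def2-TZVP//B3LYP-D3(BJ)/def2-SVP in the gas phase. The step as a whole has a reaction energy in electronic energy between the separate, relaxed molecules of the two sides at ωB97M-V/def2-TZVP//B3LYP-D3(BJ)/def2-SVP in the gas phase that comes to -25.6 kcal/mol. As for the barrier, set against B3LYP-D3(BJ)/def2-SVP, ωB97M-V/def2-TZVP//B3LYP-D3(BJ)/def2-SVP raises the barrier, counted from the separated molecules, by 5.3 kcal/mol, both in electronic energy in the gas phase.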